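I start with what is drawn. The diene is `C[C:2]1=[CH:4][CH:7]=[CH:3]C1`, a five-membered ring with a methyl group on C2. C3, the other end of the diene, carries only hydrogen. The alkene is `[CH2:6]=[CH:1][N+](=O)[O-]` in the nitro member and `[CH2:6]=[CH:1]C=O` in the formyl member. Each alkene has a methylene end, C6, and a substituted end, C1. Two bonds form: C2-C1 and C3-C6. C4-C7 rises to a double bond. C2-C4, C7-C3 and C1-C6 each drop to a single bond. The one change is the group on C1, nitro or formyl. C1 takes a new bond, so the change sits directly on a reacting atom.

What should that change do? The forecaster reasoned that electron density would flow from the diene into the empty orbital of the alkene. The forecaster argued that the barrier would depend mainly on how low that orbital would lie. The forecaster judged the nitro group to be the stronger acceptor. That group should lower the orbital further and should stabilise the charge transfer at the transition state better. The forecaster concluded that the nitro member would have the lower barrier, and it guessed a size for the gap.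

What follows is electronic energy at ωB97M-V/def2-TZVP on geometries from B3LYP-D3(BJ)/def2-SVP in the gas phase wherever nothing else is named, with each barrier counted from the separated molecules. On the order of the two barriers, the blind forecast that the nitro member would have the lower barrier holds: the barrier in electronic energy above the separated molecules at ωB97M-V/def2-TZVP//B3LYP-D3(BJ)/def2-SVP in the gas phase for the nitro member, 8.3 kcal/mol, is lower than that for the formyl member, 11.5 kcal/mol. The blind forecast of 3.0 kcal/mol for the gap by which the nitro member would lie below the other, both barriers taken in electronic energy above the separated molecules at ωB97M-V/def2-TZVP//B3LYP-D3(BJ)/def2-SVP in the gas phase, came out 0.2 kcal/mol too small, which counts as a hit. In the calculation, the barrier in electronic energy above the separated molecules at ωB97M-V/def2-TZVP//B3LYP-D3(BJ)/def2-SVP in the gas phase of the formyl member lies 3.2 kcal/mol above that of the nitro member.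

Now I look at the transition states, one member beside the other. The reacting atoms form a ring of six atoms, endo, and the formyl member is s-cis. By bond order is meant the Wiberg bond order in the IAO basis, by charge the IAO charge, at B3LYP-D3(BJ)/def2-SVP. I begin at the varied atom. Its new bond is C2-C1, and I set it beside C3-C6. At the transition state of the nitro member, C2-C1 is less advanced than C3-C6. At the transition state of the formyl member, C3-C6 is further along than C2-C1.

I step back and take the two new bonds as a pair. The two members are about the same in the mean share of their change in bond order that the two forming bonds have made, the charge on C2 and the charge on C3, all at the transition state. How evenly do the bonds change? The synchronicity at the transition state of the nitro member, 0.66, is larger than that at the transition state of the formyl member, 0.56. Where on the path do the two saddle points stand? The transition state is early in both members.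

Now I go to the atoms of the alkene. I take C1, the carrier of the group. The charge on C1 at the transition state of the nitro member, -0.14 e, is more positive than that at the transition state of the formyl member, -0.23 e. At the methylene end I find -0.25 e on C6 at the transition state of the nitro member, beside -0.23 e on C6 at the transition state of the formyl member.

Where does the step end? The reaction energy in electronic energy between the separate, relaxed molecules of the two sides at ωB97M-V/def2-TZVP//B3LYP-D3(BJ)/def2-SVP in the gas phase for the nitro member, -34.2 kcal/mol, is lower than that for the formyl member, -28.2 kcal/mol. One pair of barriers remains. The barrier in electronic energy above the separated molecules at B3LYP-D3(BJ)/def2-SVP in the gas phase for the formyl member, 5.2 kcal/mol, is higher than that for the nitro member, 1.6 kcal/mol.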